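`CC[N:6]=[N+:7]=[N-:5].N#C[C:3]#[C:2]C#N>>CC[n:6]1[n:7][n:5][c:2](C#N)[c:3]1C#N`

`Clc1cccc([N:6]=[N+:7]=[N-:5])c1.N#C[C:3]#[C:2]C#N>>N#C[c:3]1[n:6](-c2cccc(Cl)c2)[n:7][n:5][c:2]1C#N`

The pair shown is made of two reactions of a single class: each time, from left to right as drawn, a 1,3-dipolar cycloaddition of an azide to an alkyne.

The single change between the two structures is the group on N6: the ethyl member has an ethyl group there, the 3-chlorophenyl member a 3-chlorophenyl group. On the left-hand side of each reaction stand two separate molecules. One is the azide, a chain of three nitrogens, N6, N7 and N5, with the group on N6 and with N5 at the open end. The other is an alkyne, C3 triple-bonded to C2, with a cyano group on each of these two carbons. On the right-hand side of each reaction stands one molecule with a five-membered ring. Its ring atoms, in order, are N6, N7, N5, C2 and C3. Two new bonds close it: N6-C3 and N5-C2. No bond breaks as drawn. C3-C2, a triple bond on the left-hand side, and N7-N5, a double bond there, are ring bonds on the right-hand side. In the azide the changed group sits directly on N6, an atom that takes on a new bond. On the right-hand side it sits on that same atom, now a ring nitrogen bonded to C3. The ethyl group is joined to N6 through its methylene carbon, with the methyl carbon next along. The 3-chlorophenyl group is joined to N6 through a carbon of its benzene ring, and its chlorine stands two ring bonds from that carbon.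

Lower means further towards the negative; at 1.0 kcal/mol or less apart, two reaction energies are too close to call; what is compared throughout is the electronic reaction energy in the gas phase; right-hand side less left-hand side, taken between the separate, relaxed molecules of the two sides: that is either member's reaction energy; at neither level is a structure relaxed again: reactants and products stand as optimised at B3LYP-D3(BJ)/def2-SVP.

The ethyl member has a reaction energy of -71.6 kcal/mol at B3LYP-D3(BJ)/def2-SVP, the 3-chlorophenyl member one of -64.4 kcal/mol; the two differ by 7.2 kcal/mol, with the ethyl member the lower.

The reaction energies at B3LYP-D3(BJ)/def2-TZVP are -65.4 kcal/mol (the ethyl member) and -58.7 kcal/mol (the 3-chlorophenyl member): a difference of 6.7 kcal/mol, and the ethyl member lies lower.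

On paper, the 3-chlorophenyl member's reaction forwards and the ethyl member's backwards add up to an exchange, whose energy is the 3-chlorophenyl member's reaction energy less the ethyl member's.

Between B3LYP-D3(BJ)/def2-SVP and B3LYP-D3(BJ)/def2-TZVP the shifts in reaction energy are +6.2 kcal/mol for the ethyl member, +5.7 kcal/mol for the 3-chlorophenyl member; that takes the difference from +7.2 kcal/mol to +6.7 kcal/mol: a change of 0.5 kcal/mol.

For this class the count runs over 697 pairs, which draw on 504 reactions: a pair's difference changes by a median of 0.5 kcal/mol, against 8.3 kcal/mol for a reaction energy alone, both as sizes; in eight pairs out of ten the change is 0.9 kcal/mol or less; a lower member is named at B3LYP-D3(BJ)/def2-SVP in 438 pairs; at B3LYP-D3(BJ)/def2-TZVP that member stays lower in 390, gives way in none, and the call is too close in 48; this pair was itself counted for the class.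

On a further pair from this class, take the difference at B3LYP-D3(BJ)/def2-TZVP to be its value at B3LYP-D3(BJ)/def2-SVP: within 0.9 kcal/mol of that value eight times out of ten; in 390 of the 438 ranked pairs the lower member stays the same; a difference changes by 0.5 kcal/mol in the median, a reaction energy on its own shifts by 8.3 kcal/mol: at least twice as much; whether either level is right in itself, these counts do not say.

Held against that rule, this pair's difference changes by 0.5 kcal/mol, within the rule's 0.9 kcal/mol; and the ethyl member keeps the lower reaction energy from B3LYP-D3(BJ)/def2-SVP to B3LYP-D3(BJ)/def2-TZVP.

How often such an estimate holds was counted on some computed cases of the class; for further cases it may hold less often.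

With the geometries unchanged, a better level, ωB97M-V/def2-TZVP, gives reaction energies of -77.2 kcal/mol for the ethyl member and -70.2 kcal/mol for the 3-chlorophenyl member.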